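The ring of atoms in which the bonds change holds six atoms at the saddle point of this reaction: `N#Cc1ccc([C@H:9]([CH:8]=[CH2:5])[O:2][C:7]#[N:1])cc1>>N#Cc1ccc(/[CH:9]=[CH:8]/[CH2:5][N:1]=[C:7]=[O:2])cc1`.

Which atoms are they? On the left, C9 carries the benzene ring with its para cyano group, one hydrogen, the oxygen O2 and the vinyl carbon C8. C8 is double-bonded to the terminal carbon C5. O2 is joined to C7, and C7 is triple-bonded to N1. Walking from N1 through C7, O2, C9 and C8 leads to C5, and the two ends of that chain, N1 and C5, stand unbonded on the left.

What must form and what must break? The product as drawn joins N1 to C5, so N1-C5 forms. O2 no longer stands on C9, so O2-C9 breaks. One bond forms and one breaks.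

What happens to the bonds between those two? C7-O2 rises to a double bond. C9-C8 rises to a double bond. C8-C5 drops to a single bond. N1-C7 drops to a double bond, which leaves C7 with two double bonds in the isocyanate group. That makes six bonds that change, every link of the ring at the saddle point.

What does the substrate become? The cyanate group is held through oxygen at C9 on the left and the isocyanate group is held through nitrogen at C5 on the right, so the three-carbon unit has changed the end by which it is attached. C9 has a defined configuration on the left. On the right it is a doubly bonded carbon, and the double bond C9-C8 is drawn trans. The benzene ring and its cyano group are the same on both sides.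

How high is the barrier to this shift?

No structure was relaxed in a solvent: each number there rests on single points at the gas-phase geometries and is set against the gas phase; energies are electronic, at B3LYP-D3(BJ)/def2-SVP, the barrier counted from the minimum at the reactant end of the path; 0.5 kcal/mol or less counts as about the same.

This shift has a barrier of 10.0 kcal/mol in the gas phase.

Acetonitrile lowers the barrier by 3.0 kcal/mol in the conductor-like model and lowers it by 3.8 kcal/mol in SMD.

Toluene lowers the barrier by 1.6 kcal/mol in the conductor-like model and lowers it by 2.0 kcal/mol in SMD.

In the conductor-like model the barrier comes out 1.4 kcal/mol lower in acetonitrile than in toluene.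

Charges are IAO charges.

The labelled atoms are, as drawn, the nitrogen N1, the carbon C7 and the oxygen O2 of the cyanate group and the carbons C9, C8 and C5 of the three-carbon unit; at them N1-C5 forms, O2-C9 breaks, C7-O2 and C9-C8 rise to double bonds, N1-C7 drops to a double bond and C8-C5 drops to a single bond.

Signs aside, the labelled atoms bear about as much charge at the transition state as at the reactant end of the path: within 0.10 e.

Take the 8,461 steps computed alike whose labelled atoms bear about as much charge, signs aside, at the transition state, within 0.10 e: in every 100 of them acetonitrile in the conductor-like model lowers the barrier in 54, leaves it about the same in 33 and raises it in 13; this step is among the 54 with the lower barrier; in SMD acetonitrile lowers this step's barrier.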